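Start with the drawing: `O=[N+]([O-])c1ccc(-c2ccc[c:1]([N:3]=[N+:7]=[N-:4])[n:2]2)cc1>>O=[N+]([O-])c1ccc(-c2ccc[c:1]3[n:3][n:7][n:4][n:2]23)cc1`. The forecaster pictured the ring nitrogen N2 attacking the end nitrogen N4 of the azide on C1. The step drawn here, read from left to right, is an azide-tetrazole ring closure.

The drawing itself shows the following. The azide is a chain of three nitrogens on C1, the carbon next to N2. N3 links C1 to the middle nitrogen N7, and N7 links on to N4. A nitrophenyl group stands on the other carbon next to N2. N2-N4 forms, and nothing breaks. The product carries a new five-membered ring of four nitrogens and one carbon, fused to the pyridine.

The forecaster reasoned that the lone pair on N2 would do the attacking. It reasoned that the cost of the climb would lie in bending the azide and in pressing the two end nitrogens together. The forecaster assumed that the azide would start out pointing away from N2, so that some cost would be paid before the closing geometry was reached. The forecaster argued that the nitro group would draw electron density out of the pyridine, and that this would make N2 a poorer attacker and push the barrier upward. The forecaster concluded with a figure for the barrier, a figure for the forming N2-N4 distance and a transition state that would be central, between the open and closed forms.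

Now to the calculation. For the energies that come next, the level is ωB97M-V/def2-TZVP//B3LYP-D3(BJ)/def2-SVP in the gas phase and the energies are given in electronic energy, unless something else is named; a barrier is counted from the reactant at its lowest located minimum. The path has a single stage. Closing the ring comes with a reaction energy of -1.7 kcal/mol in electronic energy between the separate, relaxed molecules of the two sides at ωB97M-V/def2-TZVP//B3LYP-D3(BJ)/def2-SVP in the gas phase. On the way there the molecule has to pass a barrier of 20.3 kcal/mol in electronic energy above the reactant at its lowest located minimum at ωB97M-V/def2-TZVP//B3LYP-D3(BJ)/def2-SVP in the gas phase. The blind forecast of 24.0 kcal/mol for the barrier in electronic energy above the reactant at its lowest located minimum at ωB97M-V/def2-TZVP//B3LYP-D3(BJ)/def2-SVP in the gas phase lies 3.7 kcal/mol over the calculated value.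

Next comes the new bond itself. The closed ring has an N2-N4 distance of 1.36 Å at the product end of the path. The optimised saddle point has an N2-N4 distance of 1.95 Å at the transition state. The forecast of 2.00 Å for N2-N4 is 0.05 Å longer than the calculated value and counts as a hit.

That leaves the look of the transition state. By bond order is meant the Wiberg bond order in the IAO basis, by charge the IAO charge, at B3LYP-D3(BJ)/def2-SVP. On the charges, the open azide has N2 with a charge of -0.33 e at the reactant end of the path, beside N4 with a charge of -0.13 e. The transition state has N2 with a charge of -0.18 e at the transition state, beside N4 with a charge of -0.09 e. The same structure carries an N2-N4 bond order of 0.48, beside a C1-N3 bond order of 1.19 and an N7-N4 bond order of 2.06. N2-N4 has covered 40% of the way to its product bond order. The blind forecast that the transition state would be central does not hold: the transition state is early.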